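`C/[N+:6]([O-:1])=[CH:8]/c1cccc(Cl)c1.C1[CH:3]=[CH:5]1>>C[N:6]1[O:1][C@H:5]2C[C@H:3]2[C@@H:8]1c1cccc(Cl)c1`

`C/[N+:6]([O-:1])=[CH:8]/c1ccccc1F.C1[CH:3]=[CH:5]1>>C[N:6]1[O:1][C@@H:5]2C[C@@H:3]2[C@H:8]1c1ccccc1F`

The two reactions shown share their class: either one, taken from left to right as drawn, is a 1,3-dipolar cycloaddition of a nitrone to an alkene.

The 3-chlorophenyl member and the 2-fluorophenyl member use the same alkene, cyclopropene, whose double bond joins C3 and C5, with a methylene carbon bridging those two atoms. The left-hand side of each also holds a nitrone: N6 carries a methyl group and a positive charge, O1 sits on N6 with a negative charge, and a double bond joins N6 to C8. C8 carries one hydrogen and an aryl ring. The right-hand side of each holds one fused bicyclic molecule. Two new bonds appear there: C8-C3 forms and O1-C5 forms. They close a ring of five atoms, N6, O1, C5, C3 and C8, which shares C3 and C5 with the three-membered ring. C8-N6 drops to a single bond, C3-C5 drops to a single bond, and both formal charges are gone. The aryl ring is the one group that is changed. It stands directly on C8, an atom whose bonds change, on both sides of the arrow. In the 3-chlorophenyl member the chlorine sits two ring carbons along from the one bonded to C8; in the 2-fluorophenyl member the fluorine sits on the ring carbon next to that one.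

Lower means more negative or less positive, and a lower member is named only where the two differ by more than 1.0 kcal/mol; the same structures, optimised at B3LYP-D3(BJ)/def2-SVP, are used for both kinds of energy, and the harmonic frequencies come from that level; the level B3LYP-D3(BJ)/def2-SVP and the gas phase are common to the four reaction energies; one definition serves both members: right-hand side less left-hand side, taken between the separate, relaxed molecules of the two sides; a molecule's zero-point-corrected energy takes in, beside the electronic energy, the energy that its harmonic vibrations keep at absolute zero.

In electronic energy the 3-chlorophenyl member shows a reaction energy of -49.3 kcal/mol, the 2-fluorophenyl member one of -47.7 kcal/mol; the 3-chlorophenyl member's reaction energy is the lower of the two, by 1.6 kcal/mol.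

The reaction energies in the zero-point-corrected energy are -44.7 kcal/mol (the 3-chlorophenyl member) and -43.4 kcal/mol (the 2-fluorophenyl member), so that the 3-chlorophenyl member lies 1.3 kcal/mol lower.

Run the 2-fluorophenyl member's reaction forwards and the 3-chlorophenyl member's backwards, on paper: the energy of that exchange is the 2-fluorophenyl member's reaction energy less the 3-chlorophenyl member's.

The shifts from electronic energy to the zero-point-corrected energy are +4.6 kcal/mol (the 3-chlorophenyl member) and +4.3 kcal/mol (the 2-fluorophenyl member); with its sign, the difference is +1.6 kcal/mol before and +1.3 kcal/mol after the change, 0.3 kcal/mol apart.

Within the class (286 counted pairs from 353 reactions), 0.2 kcal/mol is the median size of a difference's change, 4.3 kcal/mol that of a reaction energy's shift; in eight pairs out of ten the change is 0.5 kcal/mol or less; ranking is possible in electronic energy for 195 pairs: in the zero-point-corrected energy the ranking comes out the same in 190, opposite in none, too close to call in 5; that count includes this pair.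

Looking ahead to the next pair of this class, take the difference in the zero-point-corrected energy to be its value in electronic energy: within 0.5 kcal/mol of that value eight times out of ten; the ranking is kept in 190 of 195 ranked pairs; one reaction energy alone shifts by 4.3 kcal/mol in the median, at least double the 0.2 kcal/mol of a difference; whether the harmonic treatment is right in itself, these counts do not say.

Carried over unchanged, this pair's difference would be off by 0.3 kcal/mol, within the 0.5 kcal/mol allowed; and the 3-chlorophenyl member keeps the lower reaction energy from electronic energy to the zero-point-corrected energy.

How often such an estimate holds was counted on some computed cases of the class; for further cases it may hold less often.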